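Start with what you can read off the two drawings, `[CH2:8]=[CH:6][O:1][C@@H:4]([CH:3]=[CH2:7])c1ccncc1` and `[CH2:8]=[CH:6][O:1][C@@H:4]([CH:3]=[CH2:7])C(=O)CC`. In each you find O1 carrying a vinyl group, made of C6 and C8, and bonded on its other side to C4. C4 in turn carries a second vinyl group, made of C3 and C7, and one further group. That further group is the only thing that differs: a 4-pyridyl ring in one molecule, a propanoyl group in the other. Where does it sit relative to the reacting atoms? Right on one of them. Read the change off the first reaction, `c1cc([C@@H:4]([O:1][CH:6]=[CH2:8])[CH:3]=[CH2:7])ccn1>>c1cc(/[CH:4]=[CH:3]/[CH2:7][CH2:8][CH:6]=[O:1])ccn1`. C8-C7 forms and O1-C4 breaks. C6-O1 and C4-C3 each rise to a double bond, while C8-C6 and C3-C7 each drop to a single bond. At the transition state the reacting atoms form a ring of six atoms, a chair, in both members. The varied group stands on C4, an atom that loses its bond to oxygen and ends up with a new double bond to C3.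

What should that group do to the barrier? The forecaster reasoned that the 4-pyridyl ring would conjugate with the developing C4-C3 double bond and spread any charge building at C4 over the ring. It reasoned that the propanoyl carbonyl would pull density away from C4 and work against the positive character that the loosening carbon-oxygen bond would place there. It also thought that much of the conjugation of the propanoyl group would appear only after the transition state. The forecaster expected the 4-pyridyl member to have the lower barrier, and it guessed a figure for the gap.

Now to the barriers. The level is ωB97M-V/def2-TZVP//B3LYP-D3(BJ)/def2-SVP in the gas phase and the energies are given in electronic energy, unless something else is named; a barrier is counted from the reactant at its lowest located minimum. The blind forecast that the 4-pyridyl member would have the lower barrier holds: the barrier in electronic energy above the reactant at its lowest located minimum at ωB97M-V/def2-TZVP//B3LYP-D3(BJ)/def2-SVP in the gas phase for the propanoyl member, 32.8 kcal/mol, is higher than that for the 4-pyridyl member, 30.8 kcal/mol. What does the one change on C4 do from member to member? The barrier in electronic energy above the reactant at its lowest located minimum at ωB97M-V/def2-TZVP//B3LYP-D3(BJ)/def2-SVP in the gas phase of the propanoyl member lies 2.0 kcal/mol above that of the 4-pyridyl member. On the size of that gap, the blind forecast of 2.0 kcal/mol for the gap by which the 4-pyridyl member would lie below the other, both barriers taken in electronic energy above the reactant at its lowest located minimum at ωB97M-V/def2-TZVP//B3LYP-D3(BJ)/def2-SVP in the gas phase, came out exactly right, which counts as a hit.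

Now look inside each transition state, and for that you need one convention: the bond orders are of Wiberg's kind, in the IAO basis, at B3LYP-D3(BJ)/def2-SVP. You changed the group on C4. O1-C4 is the bond that leaves that carbon: how far has it come, set against C8-C7? O1-C4 is further along than C8-C7 at the transition state of the 4-pyridyl member. Put the same question to the other group. O1-C4 is further along than C8-C7 at the transition state of the propanoyl member. And what about the shares of change and how evenly the bonds move? The two members are about the same in the mean share of their change in bond order that the two forming and breaking bonds have made, the share of its change in bond order that C8-C7 has made, the share of its change in bond order that O1-C4 has made and the synchronicity, all at the transition state.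

Where does each step end? Each product carries an aldehyde at C6 and a double bond between C3 and C4, right beside the group that was varied. The reaction energy in electronic energy between the separate, relaxed molecules of the two sides at ωB97M-V/def2-TZVP//B3LYP-D3(BJ)/def2-SVP in the gas phase for the 4-pyridyl member, -19.8 kcal/mol, and that for the propanoyl member, -19.1 kcal/mol, are about the same.

One further comparison is yours to weigh against the barriers you began with. The barrier in electronic energy above the reactant at its lowest located minimum at B3LYP-D3(BJ)/def2-SVP in the gas phase for the propanoyl member, 26.0 kcal/mol, is higher than that for the 4-pyridyl member, 24.9 kcal/mol.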